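`C[C:2](=O)[O:9]/[C:6](C)=[CH:5]\[C:7](c1ccccc1F)=[O:3]`

A: Start on the left of the arrow. C6 carries a methyl group and the oxygen O9, and O9 carries an acetyl group whose carbonyl carbon is C2. C5 bears a single hydrogen, is double-bonded to C6 and single-bonded to C7. C7 is a ketone carbon: it carries the carbonyl oxygen O3 and a phenyl ring with a fluorine ortho to C7.

B: Write the step out.

A: The step is `C[C:2](=O)[O:9]/[C:6](C)=[CH:5]\[C:7](c1ccccc1F)=[O:3]>>C[C:2](=O)[O:3]/[C:7](c1ccccc1F)=[CH:5]\[C:6](C)=[O:9]`.

B: The left side is an enol ester and a ketone in one molecule. What stands on the right side?

A: The same two functions with their places exchanged. The ketone stands at C6, with the methyl group, and the enol ester stands at C7, with the fluorinated ring.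

B: Which group travels?

A: The acetyl group, from O9 to O3. C2 keeps its methyl group and its carbonyl oxygen on both sides.

B: How do the two oxygens stand as drawn?

A: O9 and C7 are cis on the C5-C6 double bond in the left structure, and O3 and C6 are cis on the C7-C5 double bond in the right one.

B: And the bonds?

A: One bond forms at C2 and one breaks there, and the double bonds along the chain shift by one position. The chain O3, C7, C5, C6, O9 stays connected throughout.

A: Each number in a solvent rests on single points at the gas-phase geometries, in electronic energy at B3LYP-D3(BJ)/def2-SVP, and is set against the gas phase; the barrier is counted from the minimum at the reactant end of the path; up to 0.5 kcal/mol counts as about the same. The acetyl shift from O9 to O3 comes out in the calculation with a barrier of 12.1 kcal/mol in the gas phase.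

B: In the conductor-like model acetonitrile raises the barrier by 0.2 kcal/mol and toluene raises it by 0.1 kcal/mol: both count as about the same as in the gas phase.

A: In SMD acetonitrile lowers the barrier by 0.2 kcal/mol and toluene lowers it by 0.3 kcal/mol: both count as about the same as in the gas phase.

B: For each solvent the two continuum models, the conductor-like one and SMD, give barriers within 0.5 kcal/mol of each other.

A: The charges are IAO charges. The labelled atoms are C2 of the acetyl group, the oxygens O3 and O9, and the chain carbons C5, C6 and C7: O3-C2 forms, O9-C2 breaks, C7-C5 and C6-O9 each rise to a double bond, and O3-C7 and C5-C6 each drop to a single bond.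

B: The labelled atoms bear 0.14 e more charge, whatever its sign, at the transition state than at the reactant end of the path. Take 100 steps computed alike whose labelled atoms bear over 0.10 e more charge, signs aside, at the transition state: acetonitrile in the conductor-like model lowers the barrier in 62 of them, leaves it about the same in 21 and raises it in 17; this step is among the 21 with about the same barrier; in SMD acetonitrile leaves this step's barrier about the same.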